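Let us begin with `C=[CH:4][NH:9][C:3](N)=[C:5](C)C` and simply read it. N9 carries one hydrogen and sits between two carbons. One of them is C4, the inner carbon of a vinyl group. The other is C3, which also bears an amino group and is drawn with a double bond to C5. C5 itself holds two methyl groups. Now read the product, `[H]/[N:9]=[C:3](\N)[C:5](C)(C)[CH:4]=C`. Where has the vinyl group gone? It stands on C5, beside the two methyl groups. So C5-C4 forms and N9-C4 breaks. What happens to the atoms in between? N9-C3 rises to a double bond, and C3-C5 drops to a single bond. N9 keeps its hydrogen throughout, and the amino group stays on C3.

Which atoms take part at the saddle point? They are C4, N9, C3 and C5, and there the reacting atoms form a ring of four atoms. The vinyl carbon passes from one end of the three-atom chain to the other.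

How high is the barrier for such a shift, and how does the number depend on the level named beside it? Before any energy you need the convention: barriers are counted from the minimum at the reactant end of the path; unless something else is named they are given in electronic energy, in the gas phase, at B3LYP-D3(BJ)/def2-SVP. The saddle point and both minima were optimised at that level, and every other level is a single point on those geometries.

Start with the geometry's own level, where the calculation finds a 59.5 kcal/mol barrier in electronic energy above the minimum at the reactant end of the path at B3LYP-D3(BJ)/def2-SVP in the gas phase. And the energy of the step as a whole? It comes out as a -3.8 kcal/mol reaction energy in electronic energy between the minima at the two ends of the path at B3LYP-D3(BJ)/def2-SVP in the gas phase.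

Now for the second level on the same geometries. You then get a 60.2 kcal/mol barrier in electronic energy above the minimum at the reactant end of the path at B3LYP/def2-SVP//B3LYP-D3(BJ)/def2-SVP in the gas phase. Stated as a shift, at B3LYP-D3(BJ)/def2-SVP, in electronic energy, the D3(BJ) dispersion term moves the barrier, counted from the minimum at the reactant end of the path, by 0.7 kcal/mol, which counts as about the same. The two ends of the path are now separated by a -2.0 kcal/mol reaction energy in electronic energy between the minima at the two ends of the path at B3LYP/def2-SVP//B3LYP-D3(BJ)/def2-SVP in the gas phase.

Finally, turn to the third level on the same geometries. Here the step has a 57.7 kcal/mol barrier in electronic energy above the minimum at the reactant end of the path at ωB97M-V/def2-TZVP//B3LYP-D3(BJ)/def2-SVP in the gas phase. Its reaction energy is a -8.2 kcal/mol reaction energy in electronic energy between the minima at the two ends of the path at ωB97M-V/def2-TZVP//B3LYP-D3(BJ)/def2-SVP in the gas phase. Against the geometry's own level, in electronic energy in the gas phase, the change from B3LYP-D3(BJ)/def2-SVP to ωB97M-V/def2-TZVP//B3LYP-D3(BJ)/def2-SVP lowers the barrier, counted from the minimum at the reactant end of the path, by 1.8 kcal/mol.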